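The bonds to make in `[N-:7]=[N+:8]=[O:2].CO/[CH:1]=[CH:6]/C>>CO[C@H:1]1[N:7]=[N:8][O:2][C@@H:6]1C` are O2-C6 and N7-C1. The step drawn here, read from left to right, is a 1,3-dipolar cycloaddition of nitrous oxide to an alkene. Nitrous oxide, `[N-:7]=[N+:8]=[O:2]`, is a three-atom chain running N7, N8, O2, drawn with a formal negative charge on the end nitrogen N7, a formal positive charge on the middle nitrogen N8, and a double bond on each side of N8. The alkene `C/[CH:6]=[CH:1]/OC` has its double bond between C1 and C6: C1 carries a methoxy group and one hydrogen, C6 a methyl group and one hydrogen, and the two groups are trans as drawn. Nothing on the drawing breaks outright: O2-N8 and C6-C1 each drop to a single bond. The product `CO[C@H:1]1[N:7]=[N:8][O:2][C@@H:6]1C` is a neutral five-membered ring with two new single bonds: the methoxy carbon C1 now bears N7, and the methyl carbon C6 now bears O2. Geometries from B3LYP-D3(BJ)/def2-SVP; on them electronic energies in the gas phase, barriers from the separated molecules. 30.2 kcal/mol at B3LYP/def2-SVP, 25.6 kcal/mol at B3LYP-D3(BJ)/def2-SVP: this step's barrier moves by -4.6 kcal/mol between the two. Its class, 284 steps computed alike, has a median of -5.6 kcal/mol for that change, with eight of ten from -6.5 kcal/mol to -4.7 kcal/mol: this step lies over the upper end of that span. The class's median added to the barrier at B3LYP/def2-SVP estimates the barrier at B3LYP-D3(BJ)/def2-SVP for a next step computed alike, 0.9 kcal/mol being the allowance: in eight of ten cases or more a counted step stayed within the allowance. Left as it stands, this step's 30.2 kcal/mol at B3LYP/def2-SVP lies 4.6 kcal/mol from its barrier at B3LYP-D3(BJ)/def2-SVP; with the median added the sum reads 24.6 kcal/mol and misses by 1.0 kcal/mol: outside the allowance. This step is one of the 284 steps counted.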